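Which bonds have to be made and broken in `CC/[CH:2]=[CH:6]/[O:8][CH2:5]/[CH:4]=[CH:1]\C>>CC[C@H:2]([C@@H:1](C)[CH:4]=[CH2:5])[CH:6]=[O:8]`? The step drawn here, read from left to right, is a Claisen-type [3,3]-sigmatropic rearrangement of an allyl vinyl or allyl aryl ether, sulfide or amine. You have to make C2-C1 and break O8-C5. What do you have on the left? An open-chain ether: O8 joins C6, a vinyl carbon, to C5, a methylene carbon. And on the right? An aldehyde with C6 as its carbonyl carbon, and a terminal alkene in which C4 is double-bonded to the methylene end C5. Next, the double bonds: C6-O8 rises to a double bond and C5-C4 rises to a double bond, while C2-C6 and C4-C1 each drop to a single bond. What sits at the reacting atoms? C2 carries an ethyl group and C1 a methyl group. On the left, the ethyl group and O8 are drawn trans across the double bond between C2 and C6, and C5 and the methyl group are drawn cis across the double bond between C4 and C1. On the right, you see C2 and C1 drawn as neighbouring stereocentres. Reaction energies are differences between the reactant and the product, each at its lowest located minimum; the geometries come from B3LYP-D3(BJ)/def2-SVP and stay the same at both levels; the energies are electronic, in the gas phase. At M06-2X/def2-TZVP this step's reaction energy is -13.4 kcal/mol; at ωB97M-V/def2-TZVP it is -16.2 kcal/mol: the reaction energy shifts by -2.8 kcal/mol. Within the class, over 2,197 counted steps, the median shift is -2.6 kcal/mol, with eight of ten between -3.4 kcal/mol and -1.4 kcal/mol; this step, one of those counted, lies inside that span. On a further step of the class, the estimate of the reaction energy at ωB97M-V/def2-TZVP is the value at M06-2X/def2-TZVP less 2.6 kcal/mol, usually to within 1.2 kcal/mol, that span's farthest reach from its median; such a margin covers the move from one level to the other and says nothing of the error left at the second. This step by the rule: -13.4 kcal/mol less 2.6 kcal/mol comes to -16.0 kcal/mol, where ωB97M-V/def2-TZVP gives -16.2 kcal/mol; the two values lie 0.2 kcal/mol apart, inside the margin.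

How often such an estimate holds was counted on some computed cases of the class; for further cases it may hold less often.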